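`s1c2CCN([C@H](c3ccc(cc3)C(F)(F)F)c2[cH:6][cH:1]1)C(=O)Nc1cc(cc(c1)Cl)Cl.[CH3:5]`

Two bonds carry this step, C1-C5 and C1-C6, in `s1c2CCN([C@H](c3ccc(cc3)C(F)(F)F)c2[cH:6][cH:1]1)C(=O)Nc1cc(cc(c1)Cl)Cl.[CH3:5]>>c1(Cl)cc(cc(c1)NC(=O)N1[C@H](c2ccc(C(F)(F)F)cc2)C2=C(S[C@H:1]([CH:6]2)[CH3:5])CC1)Cl`. C1-C5 forms between the methyl carbon C5 and the ring carbon C1. C1-C6 turns into a single bond. No bond breaks in the drawing. The change drawn is an attack of a small carbon radical on a carbon of a five-membered aromatic ring.

What has to be known about the surroundings? The substrate has a five-membered ring holding sulfur, fused to a six-membered ring holding a nitrogen of the urea group. C1 carries one hydrogen and is bonded to the sulfur. C6 carries one hydrogen and is bonded to a fusion carbon, whose neighbour outside the thiophene ring bears the trifluoromethylphenyl group and the nitrogen. In the product C1 bears hydrogen, methyl, sulfur and C6, C6 carries the unpaired electron as drawn, and the double bond stands between the two fusion carbons.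

None of this gives a distance, so the questions stay open. How close have the two carbons come at the transition state? The calculation gives C1-C5 at 2.26 Å in the transition state, and C1-C5 at 1.53 Å in the path's last minimum.

And the ring bond: has it changed at the transition state, or does its change belong to the product side? Its lengths are C1-C6 at 1.36 Å at the start of the path, C1-C6 at 1.38 Å in the transition state and C1-C6 at 1.50 Å at the product end.

What remains to be known is the height of the climb, and then the energy of the product side. The neural network potential OrbMol v2 supplied the geometries and energies. On energies, barriers start from the separated molecules, in gas-phase electronic energy. This step carries a barrier that comes to 7.1 kcal/mol. Where does it finish? The calculation assigns it a -28.7 kcal/mol reaction energy between the isolated, relaxed molecules of both sides. The path began from one initial conformer. The potential approximates ωB97M-V with def2-TZVPD. The energy of the separated reactants was raised by four tenths of a kcal/mol, to agree with DFT on similar steps.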